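`Fc1cc[c:5]([C@@H:8]2[CH2:3][CH2:2][NH:1][CH2:9][C@H:4]2[CH2:7]Nc2ccccc2)cc1`

The ring C3-C2-N1-C9-C4-C8 is the part that moves in `Fc1cc[c:5]([C@@H:8]2[CH2:3][CH2:2][NH:1][CH2:9][C@H:4]2[CH2:7]Nc2ccccc2)cc1`. No bond forms or breaks: this is a piperidine ring leaving its chair. N1 carries H1 and is flanked by C2 and C9, while C8 lies across the ring from N1. C4 sits between C9 and C8 and carries C7, a methylene group whose nitrogen bears a phenyl ring. C8 carries C5, the attachment atom of a phenyl ring with fluorine at its far end. Both energies and geometries were produced by OrbMol v2, which is a neural network potential. Both substituted ring atoms are stereocentres, and the drawing fixes their relative configuration. The chair is the one in which H1 on N1 is axial, C7 on C4 is equatorial and C5 on C8 is equatorial. The drawing leaves several matters open. Which shape does the ring reach at the end of the step? How much does the total pucker change on the way? Does the geometry at N1 follow the ring, and what energy separates the start, the top and the end? From the chair the ring passes to a twist-boat. The potential stands in for ωB97M-V with def2-TZVPD. In the chair the total pucker of the ring is 0.54 Å, at the top 0.57 Å, in the twist-boat 0.80 Å. The sum of the three bond angles at N1 goes from about 330° in the chair to 339° at the top and to about 335° in the twist-boat. The zero is the first minimum, in gas-phase electronic energy. The path from the chair to the top carries a barrier of 11.3 kcal/mol. The path was followed from one initial conformer. The step ends 4.1 kcal/mol above its start, leaving 7.2 kcal/mol for the reverse step. Other ways out of this chair, and the other chair, were not computed.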